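The alcohol and the imine of `c1coc([CH2:3][OH:8])n1.C[N:7]=[CH2:2]>>c1coc([CH:3]=[O:8])n1.C[NH:7][CH3:2]` each carry their reacting atoms on a short side chain: a hydroxymethyl group on an oxazole ring, and a methylene end on a nitrogen that bears a methyl group. The step drawn here, read from left to right, is an uncatalysed transfer of two hydrogens from an alcohol to an imine. In `[OH:8][CH2:3]c1ncco1`, C3 bears O8, H3, a further hydrogen and the ring carbon that stands between the ring oxygen and the ring nitrogen, and O8 carries H8. In `[CH2:2]=[N:7]C`, N7 is double-bonded to C2, which bears two hydrogens. H3 passes from C3 to C2: H3-C3 breaks and H3-C2 forms. H8 passes from O8 to N7: O8-H8 breaks and H8-N7 forms. The carbon and the oxygen that give up hydrogen are bonded to each other, as are the carbon and the nitrogen that take it up. C3-O8 rises to a double bond, and C2-N7 drops to a single bond. The products are the aldehyde `[O:8]=[CH:3]c1ncco1`, in which C3 bears one hydrogen, and dimethylamine, `C[NH:7][CH3:2]`, in which N7 carries the former H8 and two methyl groups, one of them made from C2 and H3. A solvent model enters by single points alone, on the geometries optimised in the gas phase; every barrier is taken from the separated molecules; one level serves throughout, B3LYP-D3(BJ)/def2-SVP, and the energies are electronic. From the gas phase to a conductor-like polarizable continuum model of acetonitrile this step's barrier goes from 18.3 kcal/mol to 17.2 kcal/mol, and the shift is -1.1 kcal/mol. Looking at all 167 counted steps of this class, the barrier shifts by a median of +1.3 kcal/mol, in eight of ten steps by +0.6 kcal/mol to +1.9 kcal/mol; this step belongs to those counted and lies below that span. Turning to a further step of this class, the barrier in the gas phase plus 1.3 kcal/mol serves as the estimate of the one in the conductor-like model of acetonitrile, plus or minus 0.7 kcal/mol, the farthest that the span runs from its median; that margin is on the change of medium alone; more than half of the median shift is margin here (0.7 kcal/mol of 1.3 kcal/mol): the direction carries to a further step, the size much less so. On the present step 18.3 kcal/mol plus 1.3 kcal/mol comes out at 19.6 kcal/mol; the calculation in the conductor-like model of acetonitrile gives 17.2 kcal/mol; the gap, 2.4 kcal/mol, lies outside the margin; with nothing added the gap would be 1.1 kcal/mol: on this step the rule does worse than leaving the barrier as it is. On the same geometries the more reliable ωB97M-V/def2-TZVP gives this step a gas-phase barrier of 29.4 kcal/mol.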